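A: The forecaster had the two structures, the bonds that change and the question put to it; it had no number from any calculation. The step as drawn runs `CC[C:2](=[O:1])/[CH:4]=[C:8](/C)[O:6][C:7](=O)c1cccc(Cl)c1>>CC/[C:2]([O:1][C:7](=O)c1cccc(Cl)c1)=[CH:4]/[C:8](C)=[O:6]`. As drawn, from left to right, this step is a 1,5-shift of an acyl group between the two oxygens of an enol ester of a 1,3-dicarbonyl compound.

B: What can anyone read off the drawing?

A: In the reactant the acyl carbon C7 is bonded to O6 and carries the chlorinated aryl ring. O1 is the ketone oxygen on C2, and C2 also bears the ethyl group. C8 bears the methyl group. In the product C7 is bonded to O1.

B: Which bonds have to change for that?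

A: O1-C7 forms and O6-C7 breaks. C2-C4 rises to a double bond and C8-O6 rises to a double bond. O1-C2 drops to a single bond and C4-C8 drops to a single bond.

B: What did the forecaster make of that?

A: The forecaster pictured C7 weakly bonded to both oxygens at once in a cyclic arrangement. It reasoned that O1 would attack C7 while O6 left.

B: Where did it place the transition state along the path?

A: The forecaster reasoned that trading an ethyl ketone and a methyl enol ester for an ethyl enol ester and a methyl ketone should cost almost nothing. It concluded that a nearly thermoneutral cyclic transfer should have a central transition state.

B: And the two bonds at that point?

A: The forecaster expected them to have almost equal lengths. It expected both to be stretched beyond a normal single bond, with the forming O1-C7 slightly longer than the breaking O6-C7.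

B: What about the height of the barrier?

A: The forecaster argued that the meta-chlorine on the aryl group should make C7 more electrophilic. It judged that a pre-organised cyclic transfer at such an activated carbon should be facile.

B: Then on to the calculation. What defines the saddle point?

A: The optimised structure has a single imaginary frequency of 366i cm-1. The path runs in one stage.

B: How long is the forming bond there?

A: The calculation has O1-C7 measuring 1.71 Å at the transition state, and then O1-C7 measuring 1.38 Å at the product end of the path. The blind forecast of 1.93 Å for O1-C7 at the transition state came out 0.22 Å too long.

B: Next, what of O6-C7?

A: Its path starts with O6-C7 measuring 1.38 Å at the reactant end of the path and reaches O6-C7 measuring 1.70 Å at the transition state. The forecast of 1.88 Å for O6-C7 came out 0.18 Å too long. O1-C7 at the transition state, 1.71 Å, and O6-C7, 1.70 Å, are about the same.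

B: Lengths are one measure. Can the bonding itself be followed?

A: Yes, and for that the charges are IAO charges and the bond orders are of Wiberg's kind, in the IAO basis, at B3LYP-D3(BJ)/def2-SVP. The saddle point carries an O1-C7 bond order of 0.51 at the transition state and an O6-C7 bond order of 0.51. O1-C7 stands at 51% of its change in bond order, and O6-C7 stands at 49% of its change in bond order. On average the two forming and breaking bonds stand at 50% of their change in bond order. The blind forecast that the transition state would be central holds: the transition state is central.

B: How do the two bonds run along the path, and what does the imaginary mode do?

A: Along the path O1-C7 and O6-C7 change together. Of the stretching of the two forming and breaking bonds in the imaginary mode, O1-C7 makes up 50%, and of the stretching of the two forming and breaking bonds in the imaginary mode, O6-C7 makes up 50%.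

B: And the chain between the two oxygens?

A: Its carbon-carbon links show a C2-C4 bond order of 1.36 at the transition state and a C4-C8 bond order of 1.36. Its carbon-oxygen links show a C8-O6 bond order of 1.38 and an O1-C2 bond order of 1.38.

B: Where do the charges stand?

A: O1 carries -0.43 e on O1 at the reactant end of the path, then -0.38 e on O1 at the transition state. O6 carries -0.33 e on O6 at the reactant end of the path, then -0.37 e on O6 at the transition state. C7 carries 0.53 e on C7 at the reactant end of the path, then 0.53 e on C7 at the transition state.

B: Now the energies. What is the convention?

A: In what comes next, energies are given in electronic energy at ωB97M-V/def2-TZVP//B3LYP-D3(BJ)/def2-SVP in the gas phase, unless something else is named, and a barrier is counted from the reactant at its lowest located minimum. Between the two sides the calculation finds a 0.4 kcal/mol reaction energy in electronic energy between the separate, relaxed molecules of the two sides at ωB97M-V/def2-TZVP//B3LYP-D3(BJ)/def2-SVP in the gas phase.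

B: Does a continuum medium move the barrier?

A: Going from the gas phase to the SMD (solvation model based on density) continuum model of acetonitrile at B3LYP-D3(BJ)/def2-SVP, in electronic energy, moves the barrier, counted from the reactant at its lowest located minimum, by 0.2 kcal/mol, which counts as about the same. Going from the gas phase to the SMD (solvation model based on density) continuum model of toluene at B3LYP-D3(BJ)/def2-SVP, in electronic energy, moves the barrier, counted from the reactant at its lowest located minimum, by 0.1 kcal/mol, which counts as about the same.

B: How high is the barrier across the levels?

A: The barrier in electronic energy above the reactant at its lowest located minimum in the gas phase, always with the saddle point and the minima on both sides as optimised at B3LYP-D3(BJ)/def2-SVP, comes to 15.0 kcal/mol at B3LYP-D3(BJ)/def2-SVP, 14.7 kcal/mol at B3LYP-D3(BJ)/def2-TZVP, 18.0 kcal/mol at M06-2X/6-31G(d), 16.6 kcal/mol at ωB97X-D/def2-TZVP and 15.8 kcal/mol at ωB97M-V/def2-TZVP. The blind forecast of 24.0 kcal/mol for the barrier in electronic energy above the reactant at its lowest located minimum at ωB97M-V/def2-TZVP//B3LYP-D3(BJ)/def2-SVP in the gas phase came out 8.2 kcal/mol too high.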